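Look at `C[C:5]#[N:6].C[CH:8]([OH:2])[CH:9](C)C>>C/[C:5](=[N:6]/[H])[CH:9](C)C.C[CH:8]=[O:2]` and ask what a forecaster who sees nothing but these structures would think first. The forecaster pictured a ring of reacting atoms in which a hydrogen and a carbon change partners. You can read the bookkeeping off the drawing yourself. In the reactants, H2 sits on O2 of the alcohol `C[CH:9](C)[CH:8](C)[OH:2]`, and C9 carries two methyl groups and is bonded to C8. In the products, the former H2 sits on N6 and C9 is bonded to C5 of what was the nitrile `C[C:5]#[N:6]`. So C9-C5 forms, N6-H2 forms, C9-C8 breaks and O2-H2 breaks. C8-O2 rises to a double bond in `CC=O`, and the triple bond of the nitrile is a double bond in the imine `[H]/N=C(/C)C(C)C`.

What did the forecaster make of the height of the barrier? The forecaster reasoned that a carbon is a more demanding group to hand over in such a ring than a hydrogen. It reasoned that a carbon cannot bridge two centres with a spherical orbital. The forecaster thought that the nitrile is a poor partner for taking up a carbon. A high barrier was therefore expected, above what a comparable hydrogen transfer would need.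

And the look of the transition state? The forecaster argued that the bonds given up outweigh the bonds made, so that the reaction should cost energy. The forecaster concluded that the transition state would be late. It expected C9-C8 to be largely broken there, and it expected H2 to stand close to N6.

Bond orders (Wiberg, IAO basis) and IAO charges are ours, at B3LYP-D3(BJ)/def2-SVP on the geometries of the RGD1 data set. The saddle point and the energies are that set's own: electronic energies at B3LYP-D3/TZVP in the gas phase, each side as the set optimised it, each molecule on its own. The set assigned the saddle point to this reaction with a trained classifier, and it reports no path followed from it at a DFT level.

Now take the saddle point bond by bond, beginning with the hydrogen. The optimised structure has an N6-H2 distance of 1.31 Å at the transition state, with an O2-H2 distance of 1.16 Å on the oxygen side. On the nitrogen side of that pair, the forecast of 1.25 Å for N6-H2 came out 0.06 Å too short, which counts as a hit.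

What about the carbon that changes hands? At the same geometry C9 shows a C9-C8 distance of 2.41 Å and a C9-C5 distance of 2.31 Å. The forecast of 2.20 Å for C9-C8 came out 0.21 Å too short.

How far has each bond come in bond order? For the two breaking bonds, C9-C8 stands at 64% of its change in bond order, and O2-H2 stands at 48% of its change in bond order. For the two forming bonds, C9-C5 stands at 35% of its change in bond order, and N6-H2 stands at 45% of its change in bond order. Over the whole set, the four forming and breaking bonds have made 48% of their change in bond order on average. Where does that place the saddle point between the two sides? As to its position, the blind forecast that the transition state would be late does not hold: this is a central transition state.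

That leaves the energies, and you can take the balance of the two sides before the climb. The computed balance is a reaction energy of 5.7 kcal/mol. For the way back you find a reverse barrier of 72.9 kcal/mol above the separate products. How high is the forward climb? The calculation gives a barrier of 78.6 kcal/mol above the separate reactants. The blind forecast of 58.0 kcal/mol for the barrier came out 20.6 kcal/mol too low.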